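`Fc1ccc([N:2]=[N+:8]=[N-:7])cc1.CO/[CH:3]=[CH:6]/C`

Let us start with the ring of atoms in which the bonds change: five of them, N2, N8, N7, C6 and C3, closing on each other at the saddle point. We put the reaction on the board: `Fc1ccc([N:2]=[N+:8]=[N-:7])cc1.CO/[CH:3]=[CH:6]/C>>CO[C@@H:3]1[N:2](c2ccc(F)cc2)[N:8]=[N:7][C@H:6]1C`.

As drawn, from left to right, this step is a 1,3-dipolar cycloaddition of an azide to an alkene.

On the left stands the chain N2, N8, N7, with the fluorinated aryl ring on N2. Beside it stands the alkene, with the methoxy group on C3 and the methyl group on C6. Two bonds form, N2-C3 and N7-C6. C3-C6 drops to a single bond, and N2-N8 drops to a single bond as well.

Now, what do we mean when we say "the barrier" of this step? One saddle point can carry several numbers, and each of them is correct. From where do we count the climb? Does the number move when we change the method on the same structures? And what happens with a continuum around them?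

Before we write any energy on the board, we agree on the setting, unless another is named: electronic energy, ωB97M-V/def2-TZVP//B3LYP-D3(BJ)/def2-SVP, the gas phase, with a barrier measured from the separated molecules. For this saddle point the calculation gives a 19.4 kcal/mol barrier at ωB97M-V/def2-TZVP//B3LYP-D3(BJ)/def2-SVP in the gas phase, in electronic energy, above the separated molecules.

We have two starting points to consider, since the partners can also begin as a complex. For that second zero, the same saddle point carries a 24.8 kcal/mol barrier at ωB97M-V/def2-TZVP//B3LYP-D3(BJ)/def2-SVP in the gas phase, in electronic energy, above the complex of the two partners.

How far apart do the two zeros lie on the geometry's own footing? Counted from the complex of the two partners the barrier in electronic energy at B3LYP-D3(BJ)/def2-SVP in the gas phase is 7.4 kcal/mol higher than counted from the separated molecules. The depth of the complex is no sharp number here: in a double-zeta basis close partners borrow each other's basis functions, and that lowers both the complex and the transition state by a few kcal/mol against the separated molecules.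

Next we keep the structures and change the method. Level after level on the same structures (the saddle point and the minima on both sides, from B3LYP-D3(BJ)/def2-SVP), the barrier in electronic energy above the separated molecules in the gas phase reads 12.5 kcal/mol at B3LYP-D3(BJ)/def2-SVP, 16.0 kcal/mol at PBE0-D3(BJ)/def2-TZVP, 17.0 kcal/mol at ωB97X-D/def2-SVP and 19.4 kcal/mol at ωB97M-V/def2-TZVP. Taken as shifts against the geometry's own level, the entries read like this: in electronic energy in the gas phase, the change from B3LYP-D3(BJ)/def2-SVP to PBE0-D3(BJ)/def2-TZVP//B3LYP-D3(BJ)/def2-SVP raises the barrier, counted from the separated molecules, by 3.5 kcal/mol. Against the same reference, in electronic energy in the gas phase, the change from B3LYP-D3(BJ)/def2-SVP to ωB97X-D/def2-SVP//B3LYP-D3(BJ)/def2-SVP raises the barrier, counted from the separated molecules, by 4.5 kcal/mol.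

Last comes the medium, with two solvents and two continuum models for each. We begin with one solvent: at B3LYP-D3(BJ)/def2-SVP, in electronic energy, a conductor-like polarizable continuum model of toluene in place of the gas phase moves the barrier, counted from the separated molecules, by 0.4 kcal/mol: the two values count as about the same. With its second model, at B3LYP-D3(BJ)/def2-SVP, in electronic energy, the SMD (solvation model based on density) continuum model of toluene in place of the gas phase lowers the barrier, counted from the separated molecules, by 1.2 kcal/mol. The other solvent comes next, and at B3LYP-D3(BJ)/def2-SVP, in electronic energy, a conductor-like polarizable continuum model of acetonitrile in place of the gas phase moves the barrier, counted from the separated molecules, by 0.7 kcal/mol: the two values count as about the same. With its second model, at B3LYP-D3(BJ)/def2-SVP, in electronic energy, the SMD (solvation model based on density) continuum model of acetonitrile in place of the gas phase lowers the barrier, counted from the separated molecules, by 1.1 kcal/mol.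

Where does the step lead? The drawn product is a five-membered ring, `CO[C@H]1[C@H](C)N=NN1c1ccc(F)cc1`. The path has a reaction energy of -22.6 kcal/mol at B3LYP-D3(BJ)/def2-SVP in the gas phase, in electronic energy, between the minima at the two ends of the path. The step has a reaction energy of -28.6 kcal/mol at ωB97M-V/def2-TZVP//B3LYP-D3(BJ)/def2-SVP in the gas phase, in electronic energy, between the minima at the two ends of the path.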